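The forecaster thought of a four-centred rearrangement the moment it saw this reaction on the board: `[H]/N=[C:7](/N)[CH2:9][O:5][C:8](C)=O>>[O:5]=[CH2:9].[H]/N=[C:7](/N)[C:8](C)=O`. Let us read the drawing slowly. C7 is the amidine carbon, and it is joined to C9, C9 to O5 and O5 to C8, a chain of four atoms with C8 as the carbonyl carbon of the acetyl group. The changing bonds stand on the drawing as well: C8-C7 forms, C9-C7 breaks, C8-O5 breaks, and C9-O5 rises to a double bond. That leaves us two products, formaldehyde, `C=O`, and the amidine bearing the acetyl group on C7, `[H]/N=C(/N)C(C)=O`.

Now we follow the forecaster. It pictured the acetyl group walking from O5 onto C7, with a one-carbon unit leaving as formaldehyde. It reasoned that a closed square of four atoms should be a tight arrangement. The forecaster thought that the orbitals should overlap poorly in such a square. It expected the groups to help only modestly. The forecaster mistakenly took C7 to be somewhat nucleophilic toward C8, though an amidine carbon is in fact electrophilic, and it reasoned that the acetyl carbonyl should make C8 electrophilic. It argued that this supposed pairing should give the forming bond some head start. The forecaster judged that the new carbon-oxygen double bond should be a good sink, but it also thought, mistakenly, that the departure of C9 from C7 should be a plain carbon-carbon cleavage with no stabilising substituent, when C9 bears O5, whose lone pairs can stabilise that carbon as the bond breaks. The forecaster concluded that the barrier should lie below a simple homolysis and above any allowed pericyclic step. The forecaster pictured both breaking bonds as stretched yet unsevered at the transition state, with C8-C7 partly made. It guessed a separate length for each of C9-C7 and C8-O5. It judged that the transition state should be central, since bond breaking and bond making should balance and the carbonyl formed should stabilise the product side.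

Now we turn to the calculation and walk up to the saddle point. It carries a single imaginary frequency of 762i cm-1, and the path runs in one stage. At that saddle point the reacting atoms form a ring of four atoms. What stretches in the imaginary mode? C8-C7 makes up 36% of the stretching of the three forming and breaking bonds in the imaginary mode, C9-C7 makes up 34% of the stretching of the three forming and breaking bonds in the imaginary mode, and C8-O5 makes up 30% of the stretching of the three forming and breaking bonds in the imaginary mode.

Let us take the carbon-carbon bond that breaks: the calculation has C9-C7 measuring 1.53 Å at the reactant end of the path and then C9-C7 measuring 1.99 Å at the transition state. On the stretch of this bond, the forecast of 2.05 Å for C9-C7 came out 0.06 Å too long, which counts as a hit. Now the carbon-oxygen bond on the ester side: the optimised structures have C8-O5 measuring 1.36 Å at the reactant end of the path and then C8-O5 measuring 1.88 Å at the transition state. The forecast of 1.95 Å for C8-O5 came out 0.07 Å too long, which counts as a hit. The forming bond comes next on the board, with C8-C7 measuring 2.01 Å and C8-C7 measuring 1.53 Å at the product end of the path. C8-C7 at the transition state, 2.01 Å, and C9-C7, 1.99 Å, are about the same.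

Lengths alone leave open how far each bond has come, so we bring in bond orders and charges, and by bond order is meant the Wiberg bond order in the IAO basis, by charge the IAO charge, at B3LYP-D3(BJ)/def2-SVP. At the saddle point we find a bond order of 0.37 for C8-C7 at the transition state, a bond order of 0.41 for C9-C7 and a bond order of 0.36 for C8-O5. The bond order of C9-C7 at the transition state, 0.41, and that of C8-O5, 0.36, are about the same. The link that becomes the carbonyl of formaldehyde stands at a bond order of 1.35 for C9-O5 at the transition state. On its carbon we have C9 with a charge of -0.09 e at the reactant end of the path and C9 with a charge of 0.08 e at the transition state. On its oxygen we have O5 with a charge of -0.36 e at the reactant end of the path and O5 with a charge of -0.48 e at the transition state. Let us write the progress of each bond beside its label. C8-C7 stands at 39% of its change in bond order, C9-C7 stands at 58% of its change in bond order, and C8-O5 stands at 66% of its change in bond order. The guess of a head start for the forming bond does not hold: by this measure C8-C7 lags behind both breaking bonds. On average the three forming and breaking bonds stand at 54% of their change in bond order. The blind forecast that the transition state would be central holds: the saddle point is central.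

We come to the energy last, and the level is ωB97M-V/def2-TZVP//B3LYP-D3(BJ)/def2-SVP in the gas phase and the energies are given in electronic energy, unless something else is named; a barrier is counted from the minimum at the reactant end of the path. The whole step carries a reaction energy of 27.1 kcal/mol in electronic energy between the minima at the two ends of the path at ωB97M-V/def2-TZVP//B3LYP-D3(BJ)/def2-SVP in the gas phase. Now the climb itself. With the saddle point and the minima on both sides kept as optimised at B3LYP-D3(BJ)/def2-SVP, the barrier in electronic energy above the minimum at the reactant end of the path in the gas phase comes to 86.5 kcal/mol at B3LYP-D3(BJ)/def2-SVP, 90.9 kcal/mol at M06-2X/def2-TZVP and 89.9 kcal/mol at ωB97M-V/def2-TZVP. The blind forecast of 58.0 kcal/mol for the barrier in electronic energy above the minimum at the reactant end of the path at ωB97M-V/def2-TZVP//B3LYP-D3(BJ)/def2-SVP in the gas phase came out 31.9 kcal/mol too low.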